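A: Here is what the forecaster looked at: `N1[C@@H](CC(C)C)CN(CC1=O)C[C@H](CC(C)C)[NH2+:8][C@]([O-:2])(OC(C)(C)C)Oc1ccccc1.[c:9]1(=[O:4])cccc[nH:3]1>>CC(C[C@@H]1NC(=O)CN(C[C@H](CC(C)C)[NH:8][C@](Oc2ccccc2)([OH:2])OC(C)(C)C)C1)C.c1[c:9]([OH:4])[n:3]ccc1`. The forecaster thought of a clamp. It pictured the pyridone held on the substrate by a weak contact from H8 on N8 to O4, and by a second one from H3 on N3 to O2.

B: What is the step, as drawn?

A: The step is a proton relay through 2-pyridone that turns a zwitterionic tetrahedral adduct into the neutral one.

B: What energy would the forecaster attach to that?

A: The forecaster reasoned that separated charges on atoms bonded to the same carbon should be strongly unfavourable in the gas phase. It thought the phenoxy and tert-butoxy groups would only partly stabilise the oxide. It concluded that collapsing the separation should release a lot of energy. The forecaster expected a small barrier, and it argued that little reorganisation of the heavy atoms should be needed.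

B: Which proton would matter most at the transition state?

A: The forecaster judged O2 to be by far the strongest base present. H3 should therefore sit nearly on O2. The forecaster reasoned that O4 would gain anionic character and pull H8 off N8. The saddle point should therefore be mainly a matter of H8 moving between N8 and O4.

B: How far should H8 have moved?

A: The forecaster thought the ammonium an acidic donor and the oxygen quite basic. It expected H8 to be only moderately advanced. N8-H8 should be stretched well beyond its normal length, and H8-O4 should be shortened, with H8 slightly closer to nitrogen.

B: Now the calculation. What stands behind its numbers?

A: The geometries and energies were taken from OrbMol v2 (a neural network potential). Values are gas-phase electronic energy, measured from the reactant-side minimum; at the reactant end the molecules lie together as a single complex.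

B: How high is the climb?

A: The calculation shows a barrier that comes to 4.9 kcal/mol. The blind guess of 3.0 kcal/mol for the barrier was 1.9 kcal/mol too low. Just one starting conformer and arrangement of the partners was followed.

B: And the balance between the two sides?

A: Beside that barrier stands a reaction energy that comes to -0.4 kcal/mol between the two end minima, with the products still together as one complex. At this level, and between those minima, the step releases less energy than the forecaster expected.

B: Which bonds do we look at next?

A: As drawn, N8-H8 and N3-H3 break, while O2-H3 and H8-O4 form. The optimised structures have N8-H8 at 1.05 Å at the path's start and N3-H3 at 1.05 Å at the reactant end. On the other side they have O2-H3 at 1.00 Å at the end of the path and H8-O4 at 1.01 Å at the product end.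

B: And around H3 at the transition state?

A: For H3 the calculation returns N3-H3 at 1.36 Å at the saddle and O2-H3 at 1.15 Å at the saddle point.

B: What bond orders go with the saddle point?

A: Bond orders are Wiberg's, computed with GFN2-xTB. Around H3 they give O2-H3 with a bond order of 0.51 in the transition structure and N3-H3 with a bond order of 0.35. Around H8 they give N8-H8 with a bond order of 0.69 and H8-O4 with a bond order of 0.19. Inside the pyridone they give O4-C9 with a bond order of 1.37.

B: Now the lengths around H8, nitrogen side.

A: The computed geometry has N8-H8 at 1.10 Å in the transition state. The guess of 1.20 Å for N8-H8 turned out 0.10 Å too long.

B: And the oxygen side?

A: Here the geometry has H8-O4 of length 1.48 Å in the transition structure. The guess of 1.35 Å for H8-O4 turned out 0.13 Å too short. The guess that the saddle point would be mainly a matter of H8 moving did not hold, as H3 is the more evenly shared proton there. The potential was trained to match ωB97M-V in def2-TZVPD. A shift fitted to DFT on steps of this kind lowered the energy of the saddle point by three tenths of a kcal/mol. The electronic energies hold no zero-point energy, and a hydrogen moves in this step.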